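In the reactant of `C#[C:8][CH2:6][NH:1]/[CH:7]=[C:3](\N)O>>C#[C:8][C@@:3](N)(O)/[CH:7]=[NH+:1]/[CH2-:6]`, C3 bears an amino group and a hydroxyl group and is doubly bonded to C7, a carbon with one hydrogen; C7 is joined to the secondary amine nitrogen N1, whose other substituent is the methylene carbon C6, and C6 carries the ethynyl group through its inner alkyne carbon C8. The steps of one class all share one pattern of changing bonds between the same elements; in this step a carbon-carbon bond forms, a carbon-carbon bond breaks, a carbon-nitrogen single bond becomes a double bond and a carbon-carbon double bond becomes a single bond; the members are steps that start from one molecule, taken from a public data set and computed anew. In the steps of one class the same bonds change and the same ones share an atom; the members have at most 9 non-hydrogen atoms. The reacting atoms make up an open chain as drawn, with C3 and C8 at its two ends. The ethynyl group changes its carbon: in the same step the C6-C8 bond breaks and the new C3-C8 bond forms. The C3-C7 double bond drops to a single bond, and the N1-C7 bond rises to a double bond. At the saddle point the reacting atoms C3, C7, N1, C6 and C8 form a ring of five atoms. In the product `C#[C:8][C@@:3](N)(O)/[CH:7]=[NH+:1]/[CH2-:6]`, C3 is a saturated carbon bearing the ethynyl group beside its amino and hydroxyl groups; N1 keeps its hydrogen and carries a formal positive charge, and C6, with two hydrogens and N1 as its sole heavy-atom neighbour, carries a formal negative charge. Gas phase, electronic energies, barriers from the minimum at the reactant end of the path; the geometries come from B3LYP-D3(BJ)/def2-SVP. 79.9 kcal/mol at M06-2X/def2-TZVP, 79.3 kcal/mol at ωB97M-V/def2-TZVP: this step's barrier moves by -0.6 kcal/mol between the two. That move has a median of +0.4 kcal/mol in its class (38 steps computed alike) and runs from -1.2 kcal/mol to +1.5 kcal/mol in eight of ten: this step lies inside that span. The class's median move is small, +0.4 kcal/mol, so it is the allowance that counts; for a next step computed alike expect the barrier at ωB97M-V/def2-TZVP within 1.6 kcal/mol of its barrier at M06-2X/def2-TZVP plus the class's median: it held in eight of ten or more of these steps. Taken as it is, this step's barrier at M06-2X/def2-TZVP misses the one at ωB97M-V/def2-TZVP by 0.6 kcal/mol; once the median is added the distance is 1.0 kcal/mol (the sum: 80.3 kcal/mol): within the allowance; here the barrier at M06-2X/def2-TZVP taken as it is lies nearer than the sum. This step is itself among the 38 steps counted.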